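Look at what sits on the reacting atoms in this step: `[H]/N=[CH:2]/[N:4]=[C:1](C)C>>C[CH:1](C)[N:4]=[C:2]=N`. A class means here the same pattern of bonds that form, break or change their order, between the same elements; its members are steps of two public data sets, computed anew.

What stands on the left? You have an open chain of four heavy atoms, running nitrogen, carbon, nitrogen, carbon, with a double bond at each end and a single bond in the middle. C1 is the carbon at one end: it carries two methyl groups and a double bond to N4, and it bears no hydrogen. N4 bears no hydrogen or other group either; it stands between C1 and C2, with a double bond to C1 and a single bond to C2. C2 bears H2 and a double bond to the terminal nitrogen, and that nitrogen carries a hydrogen of its own. Neither side of the reaction has a ring or a formal charge.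

Which atom gives up a hydrogen, and which takes it? Read the two sides: C2 bears H2 on the left, and C1 bears it on the right. So C2-H2 breaks and C1-H2 forms, and one hydrogen passes between two carbons that are joined through N4. What happens at N4? C2-N4 rises to a double bond, and C1-N4 drops to a single bond. The heavy atoms stand in the same sequence on both sides, and no bond between them forms or breaks. At the saddle point, C1, N4, C2 and H2 form a ring of four atoms.

What is new in the product? C1 now carries the former H2 beside its two methyl groups and a single bond to N4. C2 bears just two double bonds, one to N4 and one to the terminal nitrogen, which keeps its hydrogen.

Barriers from the minimum at the reactant end of the path, in electronic energy, in the gas phase, on geometries optimised at B3LYP-D3(BJ)/def2-SVP. This step's barrier reads 71.8 kcal/mol at B3LYP/def2-SVP and 72.0 kcal/mol at B3LYP-D3(BJ)/def2-SVP, a move by +0.2 kcal/mol. Over 44 steps of the class, computed alike, that change has a median of -0.2 kcal/mol; its middle eight tenths run from -0.9 kcal/mol to 0.0 kcal/mol: this step lies over the upper end of that span. A small median move, -0.2 kcal/mol: what counts on a next step of this class computed alike is the allowance, 0.7 kcal/mol around the barrier at B3LYP/def2-SVP with the median added: it held in eight of ten or more of these steps. For this step the sum is 71.6 kcal/mol and the barrier at B3LYP-D3(BJ)/def2-SVP 72.0 kcal/mol: 0.4 kcal/mol apart, within the allowance; the allowance is the longer of the span's two sides, so a step beyond the span's nearer end can still lie within the allowance; without the median added the miss is 0.2 kcal/mol; this step is itself among the 44 steps counted.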